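Look at the groups as a chemist would on the bench sketch: `[CH3:6][OH:5].CC(C)(C)OC[CH:8]=[O:7]>>[CH2:6]=[O:5].CC(C)(C)OC[CH2:8][OH:7]`. On the left stands methanol, in which C6 carries three hydrogens, one of them H6, and is joined to O5, which carries H5. Its partner is an aldehyde. C8 carries O7 through a double bond, one hydrogen of its own, and a methylene group. That methylene group is joined to an ether oxygen, and the ether oxygen carries a tert-butyl group. No bond of the tert-butoxy end is touched in the drawing. On the right, C6 and O5 are now the carbonyl group of formaldehyde, and C8 and O7 are the alcohol end of the ether alcohol.

The step drawn here, read from left to right, is an uncatalysed transfer of two hydrogens from an alcohol to a carbonyl group.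

Two bonds form, H6-C8 and H5-O7, and two break, H6-C6 and O5-H5. C6-O5 rises to a double bond and C8-O7 drops to a single bond.

From these structures alone the forecaster reasoned that the costly part would be H6 moving between the two carbons. The forecaster argued that no metal or acid would be there to help that hydrogen across. That transfer should set the height of the barrier. H5 should shift between the two oxygens at small cost. The forecaster expected the H5-O7 bond to form earlier than the transfer of H6 would end. The forecaster judged that the step would swap one alcohol and one carbonyl for another, so the transition state should be central. The forecaster pictured one concerted passage.

For everything that comes next, unless something else is named, an energy here is an electronic energy at B3LYP-D3(BJ)/def2-SVP in the gas phase, and a barrier is counted from the complex of the two partners. By bond order is meant the Wiberg bond order in the IAO basis, by charge the IAO charge.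

Take the four bonds to H6 and H5 and see where they stand. 3% into the stretch of the path in which the bonds change, the electronic energy at B3LYP-D3(BJ)/def2-SVP in the gas phase stands at 11.4 kcal/mol above the complex of the two partners; H6-C8 is 1.89 Å long (bond order 0.05), H5-O7 is 1.62 Å long (0.11), H6-C6 is 1.11 Å long (0.89), O5-H5 is 0.98 Å long (0.77).

Where does the transition state lie? The transition state comes at 46% of the stretch of the path in which the bonds change. The blind forecast that the transition state would be central holds: the four forming and breaking bonds have made 50% of their change in bond order at the transition state, on average: by that measure (under 40% early, over 60% late) it is central; where it lies on the way, in per cent of the stretch, is another measure.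

And how do the four bonds stand at that saddle point? At the transition state, H6-C8, H5-O7, H6-C6 and O5-H5 are about equally far along.

The climb comes out as a 35.9 kcal/mol barrier in electronic energy above the complex of the two partners at ωB97M-V/def2-TZVP//B3LYP-D3(BJ)/def2-SVP in the gas phase. Beside it stands a 30.9 kcal/mol barrier in electronic energy above the complex of the two partners at B3LYP-D3(BJ)/def2-SVP in the gas phase. The blind forecast of 38.0 kcal/mol for the barrier in electronic energy above the complex of the two partners at B3LYP-D3(BJ)/def2-SVP in the gas phase lies 7.1 kcal/mol over the calculated value.

Do H6-C6 and O5-H5 change together or one after the other? Along the path H6-C6 and O5-H5 change together. The blind forecast that H5-O7 would change before O5-H5 along the path stays open: the calculation does not settle it. Now the shape of the path: the forecast that the path would run in one stage holds: the path has a single stage.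

Now look again at H6, on its way to C8, and H5, on its way to O7. 76% into the stretch of the path in which the bonds change, the electronic energy at B3LYP-D3(BJ)/def2-SVP in the gas phase stands at 18.1 kcal/mol above the complex of the two partners; H6-C8 is 1.12 Å long (bond order 0.83), H5-O7 is 0.98 Å long (0.74), H6-C6 is 1.74 Å long (0.10), O5-H5 is 1.57 Å long (0.13).

At 76% of that stretch the path is not yet at its end: the energy there lies 11.9 kcal/mol above the minimum at the product end of the path. The calculation gives a 6.2 kcal/mol reaction energy in electronic energy between the minima at the two ends of the path at B3LYP-D3(BJ)/def2-SVP in the gas phase.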